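`C[N-:3][N+:2]#[C:8]C(F)(F)F.C[C:5](C)=[CH2:9]>>C[N:3]1[N:2]=[C:8](C(F)(F)F)[C:5](C)(C)[CH2:9]1`

`C[N-:3][N+:2]#[C:8]C(F)(F)F.C[C:5](C=O)=[CH2:9]>>C[N:3]1[N:2]=[C:8](C(F)(F)F)[C@@:5](C)(C=O)[CH2:9]1`

One class holds both reactions shown: taken from left to right as drawn, either one is a 1,3-dipolar cycloaddition of a nitrile imine to an alkene.

One group separates the two structures: the methyl member's alkene carries two methyl groups on C5, and the formyl member's alkene carries one methyl group and one formyl group there. On the left-hand side of each reaction stand two separate molecules. One is the same nitrile imine in both members: N3 bears a methyl group and the negative charge, N2 bears the positive charge, a triple bond joins N2 to C8, and C8 carries the trifluoromethyl group. The other is the alkene, with the double bond C5-C9 and a methylene end at C9. On the right-hand side of each reaction stands one molecule, a five-membered ring of N3, N2, C8, C5 and C9. In both members the right-hand side has two bonds that the left-hand side lacks: C8-C5 forms and N3-C9 forms. C5-C9 drops to a single bond, C8-N2 is a double bond on the right-hand side, and the two formal charges are gone. The group that differs, methyl or formyl, sits directly on C5 on both sides, an atom whose bonds change.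

For both members the reaction energy is taken between the separate, relaxed molecules of the two sides, right-hand side less left-hand side; the same structures, those optimised at B3LYP-D3(BJ)/def2-SVP, are used at both levels; what is compared throughout is the electronic reaction energy in the gas phase; lower means further towards the negative; at 1.0 kcal/mol or less apart, two reaction energies are too close to call.

The methyl member's reaction energy at B3LYP-D3(BJ)/def2-SVP amounts to -69.1 kcal/mol, the formyl member's to -64.9 kcal/mol; the methyl member's reaction energy is the lower of the two, by 4.2 kcal/mol.

The reaction energies at B3LYP-D3(BJ)/def2-TZVP are -60.1 kcal/mol (the methyl member) and -55.2 kcal/mol (the formyl member), so that the methyl member lies 4.9 kcal/mol lower.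

Subtracting the methyl member's reaction energy from the formyl member's gives the energy of a formal exchange: the formyl member's reaction forwards, the methyl member's backwards.

The shifts from B3LYP-D3(BJ)/def2-SVP to B3LYP-D3(BJ)/def2-TZVP are +9.0 kcal/mol (the methyl member) and +9.7 kcal/mol (the formyl member); the difference between the two changes by 0.7 kcal/mol, from +4.2 kcal/mol to +4.9 kcal/mol.

In this class, where 149 pairs of 178 reactions are counted, a reaction energy shifts by 6.9 kcal/mol in the median, a difference by 0.4 kcal/mol (sizes only); eight in ten differences change by 1.1 kcal/mol at most; of 101 pairs with a lower member at B3LYP-D3(BJ)/def2-SVP, that member is still the lower at B3LYP-D3(BJ)/def2-TZVP in 89, the other one in 1, and the call is too close in 11; that count includes this pair.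

If the pair is a new one of this class, take the difference as it stands at B3LYP-D3(BJ)/def2-SVP and use that value at B3LYP-D3(BJ)/def2-TZVP: eight pairs out of ten stay within 1.1 kcal/mol; the ranking is kept in 89 of 101 ranked pairs; one reaction energy alone shifts by 6.9 kcal/mol in the median, at least double the 0.4 kcal/mol of a difference; the 1.1 kcal/mol reflects how the differences scatter, not how accurate either level is.

Carried over unchanged, this pair's difference would be off by 0.7 kcal/mol, within the 1.1 kcal/mol allowed; and the methyl member keeps the lower reaction energy from B3LYP-D3(BJ)/def2-SVP to B3LYP-D3(BJ)/def2-TZVP.

How often such an estimate holds was counted on some computed cases of the class; for further cases it may hold less often.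

The reaction energies are better taken from ωB97M-V/def2-TZVP, which on the same geometries gives -73.0 kcal/mol for the methyl member and -68.1 kcal/mol for the formyl member.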